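In `[CH:5]#[N+:7][CH2-:4].CN(C)[CH:3]=[CH2:2]>>CN(C)[C@@H:3]1[CH2:4][N:7]=[CH:5][CH2:2]1`, one substituent other than hydrogen sits on the atoms that react: the dimethylamino group on C3, whose nitrogen also bears two methyl groups. The step drawn here, read from left to right, is a 1,3-dipolar cycloaddition of a nitrile ylide to an alkene.

The first molecule, `[CH:5]#[N+:7][CH2-:4]`, is a chain of three atoms: C5, N7 and C4. C5 bears one hydrogen and is triply bonded to N7. N7 stands in the middle of the chain and carries the formal positive charge. C4 is a methylene end, singly bonded to N7, and carries the formal negative charge. Both ends of the chain are therefore carbon atoms, and the only substituents on them are hydrogens.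

The second molecule, `[CH2:2]=[CH:3]N(C)C`, has a carbon-carbon double bond between C2 and C3. C2 is a methylene end with two hydrogens. C3 bears one hydrogen and the dimethylamino group, and that group stays on C3 throughout the step as drawn.

Two bonds form, C5-C2 and C4-C3, and each joins one end of the chain to one carbon of the alkene. The labels fix the pairing: the methylene end of the alkene meets the hydrogen-bearing carbon of the chain, and the amino-bearing carbon meets the methylene end of the chain. C2-C3 drops to a single bond.

The product `CN(C)[C@H:3]1[CH2:2][CH:5]=[N:7][CH2:4]1` has a new five-membered ring of C3, C4, N7, C5 and C2, and it carries no formal charges. The ring holds a carbon-nitrogen double bond, where the chain had a triple bond, and C5 still bears its one hydrogen. C2 and C4 are now ring methylene groups. C3 is a stereocentre, bearing hydrogen and the dimethylamino group.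

B3LYP-D3(BJ)/def2-SVP for energies, geometries and harmonic frequencies alike, ideal gases at 298.15 K and 1 atm each; in this class two molecules meet at the saddle point, and barriers count from the separated molecules. The Gibbs free energy of activation is the electronic barrier plus the changes in zero-point energy and thermal enthalpy, plus the entropy term, which is minus the temperature times the change in entropy. This reaction's barrier: 6.0 kcal/mol in electronic energy, 17.9 kcal/mol in free energy; the correction is +11.9 kcal/mol. By itself the entropy term is +11.2 kcal/mol: two molecules that moved freely are one unit at the saddle point, and that motion is now vibration. Over 104 counted reactions of the class: a median of +13.2 kcal/mol, +12.6 kcal/mol to +13.8 kcal/mol for four in five; here it lies under that range. What to try on a further reaction of the class: add 13.2 kcal/mol, allow a margin of 0.6 kcal/mol; at least four cases in five stayed inside that. Here: 19.2 kcal/mol by the sum, 17.9 kcal/mol by the calculation: 1.3 kcal/mol apart, outside the margin.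

How often such an estimate holds was counted on some computed cases of the class; for further cases it may hold less often.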